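What does the barrier of `C=[C:5](C)[C:1](C)=O.N[CH:7]=O>>C[C:1](=O)[C:7](N)=O.C=[CH:5]C` do between two kinds of calculation on one set of geometries, and what do I allow for on a next step of this sort?

Look at the bonds: C5-H7 and C1-C7 form, while C7-H7 and C1-C5 break. In this step a carbon-carbon bond forms, a carbon-hydrogen bond forms, a carbon-carbon bond breaks and a carbon-hydrogen bond breaks; the steps of its class, steps that start from two molecules, taken from a public data set and computed anew, all share this pattern of bonds between the same elements. Membership goes by the changing bonds and by which of them share an atom, not by what else the molecules bear; the largest member has 10 non-hydrogen atoms.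

One molecule, `C=[C:5](C)[C:1](C)=O`, is a ketone with a carbon-carbon double bond next to its carbonyl group. C1 is the carbonyl carbon, and it bears the oxygen, a methyl group and C5. C5 bears a methyl group of its own and is joined by a double bond to a methylene end. The other molecule is formamide, `N[CH:7]=O`. Its carbonyl carbon C7 bears the oxygen, an amino group and H7, the one hydrogen on that carbon. At the saddle point the reacting atoms C1, C5, H7 and C7 form a ring of four atoms. The product `C[C:1](=O)[C:7](N)=O` holds the new C1-C7 bond, which places two carbonyl carbons side by side, one bearing a methyl group and the other an amino group. Propene, `C=[CH:5]C`, holds the new C5-H7 bond, with the former H7 on C5 where C1 stood.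

Counted from the separated molecules: electronic energies, gas phase, geometries from B3LYP-D3(BJ)/def2-SVP throughout. From M06-2X/def2-TZVP to ωB97M-V/def2-TZVP this step's barrier goes from 75.6 kcal/mol to 76.9 kcal/mol: by +1.3 kcal/mol. For that change the class's median is +1.5 kcal/mol over 86 steps computed alike; eight of ten lie between +0.8 kcal/mol and +1.9 kcal/mol; this step lies inside that span. For a next step of this class computed alike: add the class's median to the barrier at M06-2X/def2-TZVP and allow for 0.7 kcal/mol: in eight of ten or more of these steps the sum lay that near the barrier at ωB97M-V/def2-TZVP. With nothing added this step's barriers at M06-2X/def2-TZVP and at ωB97M-V/def2-TZVP lie 1.3 kcal/mol apart; once the median is added the distance is 0.2 kcal/mol (the sum: 77.1 kcal/mol): within the allowance. This step is itself among the 86 steps counted.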